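Begin at the reactant end of the path, before any bond has started to change. You have one molecule in front of you, and this is the whole reaction as drawn: `C/[CH:6]=[CH:2]/[CH2:5][O:4]/[CH:8]=[CH:7]/C(=O)C(F)(F)F>>C[C@@H:6]([CH:2]=[CH2:5])[C@@H:7](C(=O)C(F)(F)F)[CH:8]=[O:4]`. The step drawn here, read from left to right, is a Claisen-type [3,3]-sigmatropic rearrangement of an allyl vinyl or allyl aryl ether, sulfide or amine.

Now read the reactant with me. What is it? An ether: O4 links two carbon chains. On one side stands C5, a methylene carbon, joined to C2, and C2 carries a double bond to C6. On the other side stands C8, which carries a double bond to C7. Both of these double bonds are drawn trans.

What sits on the reacting atoms? C6 bears a methyl group and one hydrogen. C2 bears one hydrogen and C5 two. C8 bears one hydrogen. C7 bears one hydrogen and a ketone carbonyl group, whose carbon carries a trifluoromethyl group; together these make a trifluoroacetyl group. Read along the chain, the reacting atoms run C6, C2, C5, O4, C8, C7. That makes six atoms, with the methyl group next to one end and the trifluoroacetyl group next to the other.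

Which bonds change? Take the two ends of that chain: C7-C6 forms and joins them. Now take the middle of the chain: O4-C5 breaks. That is one bond formed and one broken, and four further bonds change their order. C8-O4 rises to a double bond, and C5-C2 rises to a double bond. C7-C8 drops to a single bond, and C2-C6 drops to a single bond.

What do you hold at the product end? Still one molecule, but the ether link is gone. C8 and O4 now make an aldehyde group, and C2 and C5 make a vinyl group. C6 bears the methyl group, one hydrogen, the vinyl group and C7. C7 bears one hydrogen, the aldehyde group, the trifluoroacetyl group and C6. Both C6 and C7 are drawn as stereocentres.

And between the two ends? At the saddle point the reacting atoms form a ring of six atoms, a chair, with the carbonyl of the trifluoroacetyl group s-cis to the C7-C8 bond.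

How far a bond has come means the share that it has made of its change in Wiberg bond order between the path's two ends; energies are electronic, at B3LYP-D3(BJ)/def2-SVP, in the gas phase, counted from the minimum at the reactant end of the path. 26.5 kcal/mol is the barrier, -4.4 kcal/mol the reaction energy. The saddle point in numbers: C7-C6 2.45 Å (bond order 0.24) and O4-C5 2.05 Å (bond order 0.32). On the mean the two forming and breaking bonds have come 45% of their way at the saddle point; the 2,117 steps of its class computed alike show a median of 44%, eight of ten between 37% and 54%: this step lies inside that span. Up to a reaction energy of -16.3 kcal/mol, their median, these steps make up the more downhill half, with saddle points at a median of 41%; the other half at 46%: in this class the bonds have come less far at the saddle points of the more downhill steps; this step is of the less downhill half. Three classes computed alike, in the order of their median reaction energies, each with that median and with the median of how far the bonds have come at its saddle points: 165 steps of the kind a Curtius rearrangement: -47.7 kcal/mol, 35%; this step's own class, 2,117 steps: -16.3 kcal/mol, 44%; 44 steps of the kind a loss of carbon dioxide from a 1,3,4-oxathiazol-2-one to a nitrile sulfide: +8.6 kcal/mol, 62%. A next step of this step's class has 10 points to allow for around the class's median: eight of ten or more of its steps keep within that; less far the more downhill that next step is. At the more reliable ωB97M-V/def2-TZVP the median reaction energy for the Curtius rearrangement would be about -56 kcal/mol in place of -47.7 kcal/mol. At ωB97M-V/def2-TZVP the median reaction energy for the loss of carbon dioxide from a 1,3,4-oxathiazol-2-one to a nitrile sulfide would be about +18 kcal/mol in place of +8.6 kcal/mol.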